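`CC(C)C/[CH:7]=[CH:4]/[O:2][CH2:5]/[CH:9]=[CH:1]/C`

Before any number is quoted for this step, it is worth asking what the number is a number of. Six atoms make up the ring in which the bonds change: C7, C4, O2, C5, C9 and C1. In `CC(C)C/[CH:7]=[CH:4]/[O:2][CH2:5]/[CH:9]=[CH:1]/C` five of the ring's links are already bonds, and the open link lies between C7 and C1. On the way to `CC(C)C[C@H:7]([C@@H:1](C)[CH:9]=[CH2:5])[CH:4]=[O:2]` C7-C1 forms and O2-C5 breaks. C4-O2 rises to a double bond, and so does C5-C9. C7-C4 drops to a single bond, and so does C9-C1. At the saddle point the six reacting atoms take the chair shape.

How high is the climb to that chair, and from where is it counted? A convention has to be fixed at this point: what follows is electronic energy at ωB97M-V/def2-TZVP on geometries from B3LYP-D3(BJ)/def2-SVP in the gas phase wherever nothing else is named, with each barrier counted from the reactant at its lowest located minimum. On that footing the calculation finds a barrier in electronic energy above the reactant at its lowest located minimum at ωB97M-V/def2-TZVP//B3LYP-D3(BJ)/def2-SVP in the gas phase that comes to 32.3 kcal/mol.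

That is the bare electronic figure. What becomes of it once the vibrations at absolute zero are counted? The reply is that going from electronic energy to electronic energy with zero-point energy at B3LYP-D3(BJ)/def2-SVP in the gas phase lowers the barrier, counted from the reactant at its lowest located minimum, by 1.5 kcal/mol. The barrier of that kind appears as a barrier in electronic energy with zero-point energy above the reactant at its lowest located minimum at ωB97M-V/def2-TZVP//B3LYP-D3(BJ)/def2-SVP in the gas phase that comes to 30.8 kcal/mol.

What does the thermal content add? Here going from electronic energy to enthalpy at B3LYP-D3(BJ)/def2-SVP in the gas phase lowers the barrier, counted from the reactant at its lowest located minimum, by 1.9 kcal/mol. The saddle point then stands at a barrier in enthalpy above the reactant at its lowest located minimum at ωB97M-V/def2-TZVP//B3LYP-D3(BJ)/def2-SVP in the gas phase that comes to 30.4 kcal/mol.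

And when the entropy term enters? In the harmonic treatment going from electronic energy to free energy (harmonic, 1 atm) at B3LYP-D3(BJ)/def2-SVP in the gas phase moves the barrier, counted from the reactant at its lowest located minimum, by 0.3 kcal/mol, which counts as about the same. The computed value is a barrier in free energy (harmonic, 1 atm) above the reactant at its lowest located minimum at ωB97M-V/def2-TZVP//B3LYP-D3(BJ)/def2-SVP in the gas phase that comes to 32.0 kcal/mol.

The softest vibrations are the part of a harmonic free energy that a sceptic trusts least. How far does the answer depend on their treatment? With the other treatment going from electronic energy to free energy (low modes after Grimme, 1 atm) at B3LYP-D3(BJ)/def2-SVP in the gas phase moves the barrier, counted from the reactant at its lowest located minimum, by 0.7 kcal/mol, which counts as about the same. This version of the climb is a barrier in free energy (low modes after Grimme, 1 atm) above the reactant at its lowest located minimum at ωB97M-V/def2-TZVP//B3LYP-D3(BJ)/def2-SVP in the gas phase that comes to 31.6 kcal/mol.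

One choice remains, the reference concentration. The standard state of a free energy for dissolved species is a fixed concentration of one mole per litre for every species, in place of the fixed pressure used for an ideal gas. One molecule enters this step and one molecule leaves it. What does the change of reference do to the harmonic figure? For this saddle point it yields a barrier in free energy (harmonic, 1 M) above the reactant at its lowest located minimum at ωB97M-V/def2-TZVP//B3LYP-D3(BJ)/def2-SVP in the gas phase that comes to 32.0 kcal/mol.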